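`C[C@H:4]1[C:7](=[O:5])[CH2:2][CH:3]=[C:6]1c1ccc(Cl)cc1>>C/[CH:4]=[C:6](\c1ccc(Cl)cc1)[CH:3]=[CH2:2].[C-:7]#[O+:5]`

`C[C@H:4]1[C:7](=[O:5])[CH2:2][CH:3]=[C:6]1C(F)(F)F>>C/[CH:4]=[C:6](\C(F)(F)F)[CH:3]=[CH2:2].[C-:7]#[O+:5]`

Each of the two reactions drawn here, read from left to right, is a cheletropic loss of carbon monoxide from a cyclic ketone to a diene.

The 4-chlorophenyl member and the trifluoromethyl member share one skeleton, a five-membered ring ketone with one carbon-carbon double bond in the ring. The carbonyl carbon C7, double-bonded to O5, is joined on one side to the methylene carbon C2 and on the other to C4, a stereocentre as drawn, which carries a methyl group and a hydrogen. C2 is bonded to C3, C3 is double-bonded to C6, and C6 closes the ring to C4. In both members C4-C7 and C2-C7 break and no bond forms, so C7 leaves the ring with O5 as carbon monoxide. C6-C3 drops to a single bond. C4-C6 rises to a double bond, C3-C2 rises to a double bond, and C7-O5 rises to a triple bond. The remaining product is an open-chain diene with C2 as its methylene end and C4 as its methyl-bearing end. The one group that differs stands on C6: the 4-chlorophenyl member has a 4-chlorophenyl ring there, the trifluoromethyl member a trifluoromethyl group. Neither breaking bond touches C6. It is directly bonded to C4, one end of the breaking bond C4-C7, and the group remains on C6 in the diene.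

The barriers are given in electronic energy, in the gas phase; both members' barriers are counted from the reactant at its lowest located minimum; a gap is called only where it is larger than 1.0 kcal/mol; no structure is optimised anew for either level: the geometries are those of B3LYP-D3(BJ)/def2-SVP.

The 4-chlorophenyl member comes to a barrier of 54.7 kcal/mol at B3LYP/def2-SVP, the trifluoromethyl member to one of 53.0 kcal/mol; the gap is 1.7 kcal/mol, and the lower barrier is the trifluoromethyl member's.

For the 4-chlorophenyl member the barrier at B3LYP-D3(BJ)/def2-SVP is 53.6 kcal/mol, for the trifluoromethyl member it is 52.1 kcal/mol: the two lie 1.5 kcal/mol apart, and the trifluoromethyl member has the lower barrier.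

The barriers move by -1.1 kcal/mol for the 4-chlorophenyl member and by -0.9 kcal/mol for the trifluoromethyl member between B3LYP/def2-SVP and B3LYP-D3(BJ)/def2-SVP: the gap (the trifluoromethyl member's barrier less the 4-chlorophenyl member's) goes from -1.7 kcal/mol to -1.5 kcal/mol and so moves by 0.2 kcal/mol.

Among 320 counted pairs that 264 reactions of the class form, a barrier's move has a median size of 1.0 kcal/mol, a gap's move one of 0.3 kcal/mol, and eight of ten gaps move by no more than 0.6 kcal/mol; among the 129 pairs with a called gap at B3LYP/def2-SVP the order is the same at B3LYP-D3(BJ)/def2-SVP for 110, the other way round for none and too close to call for 19; this pair is among those counted.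

Turning to a further pair of the class, the gap at B3LYP-D3(BJ)/def2-SVP is estimated as the gap at B3LYP/def2-SVP, plus or minus 0.6 kcal/mol in eight cases of ten; the barriers themselves move at least twice as far: 1.0 kcal/mol in the median against 0.3 kcal/mol; what is counted is what the change of level does to a pair's gap, not the error of either level.

Here the gap moves by 0.2 kcal/mol, which is within the allowance of 0.6 kcal/mol; the pair's order holds: the trifluoromethyl member has the lower barrier at B3LYP/def2-SVP and at B3LYP-D3(BJ)/def2-SVP.

How often such an estimate holds was counted on some computed cases of the class; for further cases it may hold less often.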